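The forecaster's first thought went to the ring in the drawn step, `n1c(C(=O)NC(N)N)c(N)nc([c:9]1[Cl:1])Cl.c1cc[n-:2]c1>>NC(NC(c1c(N)nc(Cl)[c:9](n1)-[n:2]1cccc1)=O)N.[Cl-:1]`. In kind, the step is an attack of an anionic nucleophile at an aromatic carbon that carries a halogen. The substrate has a six-membered ring with two ring nitrogens. C9 bears Cl1, the neighbouring ring carbon bears a second chlorine, and the ring also carries an amino group and a carboxamide group. The pyrrolide is a five-membered ring with its formal negative charge on N2. Between the two sides, C9-N2 forms and C9-Cl1 breaks.

The forecaster reasoned that the ring should be electron-poor from its two ring nitrogens, its second chlorine and its carboxamide group. It reasoned that the ring nitrogen next to C9 could take up negative charge. The forecaster argued that the amino group across the ring should push electron density towards C9 and weaken that carbon as an electrophile. The pyrrolide was thought to be only a moderate nucleophile, a soft anion whose delocalised charge would be partly sacrificed in attack through nitrogen. The forecaster expected strong binding of the anion to the amide hydrogens of the substrate. It reasoned that part of this binding would be given up when the anion moved onto the ring, and that this would raise the barrier. The forecaster inferred a barrier from these opposing points. The forecaster expected C9-N2 to be well formed at the transition state but clearly longer than a normal single bond. It expected C9-Cl1 to be stretched beyond its usual aryl length at the saddle point. It thought that C9 would pyramidalise and that charge would flow into the ring and towards chlorine.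

The source of both geometries and energies is a neural network potential named OrbMol v2. Here, the zero is the partners' complex, in gas-phase free energy (298 K and 1 atm, low modes after Grimme). Throughout, GFN2-xTB supplied the Wiberg bond orders and the charges.

The step carries a 21.7 kcal/mol barrier. On this height, the blind forecast of 17.0 kcal/mol for the barrier came out 4.7 kcal/mol too low. The overall step comes with a reaction energy that comes to -36.1 kcal/mol from start to end of the path, with the products together as one complex. The pyrrolide has given up electron density at the transition state, and the substrate has taken up electron density at the saddle point. Only one starting arrangement and conformer of the partners was followed.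

The product shows C9-N2 measuring 1.41 Å at the path's product end. Next comes a bond order of 0.51 for C9-N2 in the transition structure, with C9-N2 measuring 1.84 Å at the saddle. The guess of 1.85 Å for C9-N2 lay 0.01 Å too long.

On the chlorine side, the reactant shows C9-Cl1 at 1.73 Å at the path's start. Next comes a bond order of 0.89 for C9-Cl1 at the transition state, with a C9-Cl1 separation of 1.79 Å at the transition state. The forecast of 2.08 Å for C9-Cl1 came out 0.29 Å too long. The potential aims to copy ωB97M-V/def2-TZVPD. The energy of the saddle point was lowered by three tenths of a kcal/mol, a shift fitted to DFT on like steps.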